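`C[C:2]1=[C:4](c2ccc(F)cc2)[CH2:9][S:5](=O)(=O)[CH2:3]1>>C[C:2]([C:4](c1ccc(F)cc1)=[CH2:9])=[CH2:3].O=[S:5]=O`

`C[C:2]1=[C:4](F)[CH2:9][S:5](=O)(=O)[CH2:3]1>>C[C:2]([C:4](F)=[CH2:9])=[CH2:3].O=[S:5]=O`

Read from left to right, both reactions drawn here are of one class: each is a cheletropic loss of sulfur dioxide from a 3-sulfolene to a diene.

The single change between the two structures is the group on C4: the 4-fluorophenyl member carries there a benzene ring with a fluorine atom at the ring position opposite the attachment point, and the fluoro member carries a fluorine atom. Each reactant is a five-membered ring of four carbon atoms and one sulfur atom. The sulfur S5 bears two oxygen atoms and stands between the methylene carbons C3 and C9. C2 bears a methyl group and is joined to C3, and the ring double bond links C2 to C4. The bond changes are the same in both members. C9-S5 and C3-S5 break, and S5 leaves with its two oxygen atoms as sulfur dioxide. C9-C4 rises to a double bond, C2-C3 rises to a double bond, and C4-C2 drops to a single bond. No bond forms between atoms that stand apart in the reactant. C4 keeps all three of its neighbours, yet it belongs to the carbon chain whose bonds change order. It is bonded directly to C9, one of the two carbons that part from sulfur, and it lies two bonds from S5. The organic product is an open-chain diene with methylene ends at C9 and C3, the methyl group on C2 and the varied group on C4.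

Each structure is the one optimised at B3LYP-D3(BJ)/def2-SVP, whatever the level of its energy; all barriers here are electronic energies in the gas phase; two barriers that lie 1.0 kcal/mol or less apart count as too close to call; a barrier means, for both members, the height above the reactant at its lowest located minimum. The barriers at B3LYP/def2-SVP are 21.5 kcal/mol for the 4-fluorophenyl member and 19.9 kcal/mol for the fluoro member; between the two lies a gap of 1.6 kcal/mol, the fluoro member being the lower. At B3LYP-D3(BJ)/def2-SVP one finds a barrier of 20.5 kcal/mol for the 4-fluorophenyl member and of 20.0 kcal/mol for the fluoro member; with 0.5 kcal/mol between the two, the barriers are too close to call. The change from B3LYP/def2-SVP to B3LYP-D3(BJ)/def2-SVP moves the 4-fluorophenyl member's barrier by -1.0 kcal/mol and the fluoro member's by +0.1 kcal/mol: the gap (the fluoro member's barrier less the 4-fluorophenyl member's) goes from -1.6 kcal/mol to -0.5 kcal/mol and so moves by 1.1 kcal/mol. For the 397 pairs counted in this class, which 293 reactions make up, a barrier's move has a median size of 0.7 kcal/mol, a gap's move one of 0.5 kcal/mol, and eight of ten gaps move by no more than 1.1 kcal/mol; of the 246 pairs whose gap is called at B3LYP/def2-SVP, the order is kept at B3LYP-D3(BJ)/def2-SVP by 192, turned round by none and too close to call for 54; this pair is among those counted. When a further pair of the class is taken up, the estimate of the gap at B3LYP-D3(BJ)/def2-SVP is the gap at B3LYP/def2-SVP, to within 1.1 kcal/mol in eight cases of ten; a single barrier moves further, though by less than twice as much: 0.7 kcal/mol in the median against 0.5 kcal/mol; these numbers are on the change of level alone, not on how true either level is. This pair's own move of the gap, 1.1 kcal/mol, lies within the 1.1 kcal/mol of eight in ten; the pair's order, called at B3LYP/def2-SVP, comes too close to call at B3LYP-D3(BJ)/def2-SVP.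

How often such an estimate holds was counted on some computed cases of the class; for further cases it may hold less often.

B3LYP-D3(BJ)/def2-SVP puts the barriers too low: on the same geometries ωB97M-V/def2-TZVP gives 35.2 kcal/mol for the 4-fluorophenyl member and 33.9 kcal/mol for the fluoro member.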